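The question: in the step `CC(C)(c1cn(CC(=O)NCc2ccccc2)nn1)[OH:7].Cn1cc[n+:6]([C:9](C)=O)c1.CC(=O)[O-:8]>>CC(C)(c1cn(CC(=O)NCc2ccccc2)nn1)[O:7][C:9](C)=O.CC(=O)[OH:8].Cn1cc[n:6]c1`, which bonds change, what does the transition state look like, and what does the step cost in energy?

In the substrate, O7 carries H7 and sits on a carbon that also bears two methyl groups and a ring. That ring has five atoms, three of them nitrogen, and one of its nitrogens carries a side chain with an amide group and a benzene ring. In the acetyl methylimidazolium, C9 carries a methyl group and a doubly bonded oxygen and is bonded to N6, the ring nitrogen drawn with the positive charge. In the acetate, O8 is an oxygen drawn with the negative charge.

Comparing the two sides of the reaction, O7-C9 forms and H7-O8 forms, while C9-N6 breaks and O7-H7 breaks. In the products, the acetyl group stands on O7 as an ester, O8 carries the former H7, and N6 is a neutral ring nitrogen. The drawing shows an acyl transfer from an acyl imidazolium ion to an alcohol, with a carboxylate taking the proton.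

What does the transition state show for O7-C9 and C9-N6, and where does H7 stand between O7 and O8? For comparison, the optimised structure has a C9-N6 separation of 1.46 Å at the reactant end of the path and O7-H7 measuring 0.99 Å at the path's reactant end. The forming and breaking bonds come out at 1.83 Å for O7-C9 and 1.06 Å for H7-O8 and 1.53 Å for C9-N6 and 1.44 Å for O7-H7 in the transition structure. For the forming bonds, the computation finds O7-C9 measuring 1.34 Å at the path's end and H7-O8 measuring 1.02 Å at the end of the path.

For the bonding, GFN2-xTB provided the bond orders, of Wiberg's kind. How far has each bond changed at the transition state? Of the forming bonds, the computation returns O7-C9 with a bond order of 0.45 in the transition state and H7-O8 with a bond order of 0.64. Of the breaking bonds, the same structure has C9-N6 with a bond order of 0.79 and O7-H7 with a bond order of 0.20.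

How high does the barrier lie, and what is the reaction energy? For the energies, counting starts at the path's first minimum, in gas-phase electronic energy; in that minimum the molecules form a single complex. Both energies and geometries are those of OrbMol v2, which is a neural network potential. The potential aims to copy ωB97M-V with def2-TZVPD. A small network trained on like steps at the potential's target DFT level corrected each electronic energy. In the calculation, this step has a 17.4 kcal/mol barrier. It comes with a reaction energy of -13.9 kcal/mol between the path's two minima, the products staying together as one complex. The barrier starts from one conformer and arrangement of the partners, and a lower one may exist. Electronic energies hold no zero-point energy, and a hydrogen moves in this step. The drawing leaves out a hydrogen bond from the former H7 to N6, present at the end. A hydrogen bond that is not drawn joins a hydrogen on nitrogen that stays on its atom to O8 at all three points. The path ends with the imidazole off the carbon, and a shallow adduct in between cannot be ruled out at the reference level.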